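Seeing the two structures, the forecaster thought of a nitrone with a phenyl group on nitrogen beside a terminal alkyne with a carbonate on its methylene. The change as drawn is `c1ccc([N+:9](=[CH2:1])[O-:6])cc1.COC(=O)OC[C:8]#[CH:5]>>COC(=O)OC[C:8]1=[CH:5][O:6][N:9](c2ccccc2)[CH2:1]1`. The step drawn here, read from left to right, is a 1,3-dipolar cycloaddition of a nitrone to an alkyne. Partner A is `[CH2:1]=[N+:9]([O-:6])c1ccccc1`, which bears C1, O6 and N9, and partner B is `[CH:5]#[C:8]COC(=O)OC`, which bears C5 and C8.

C1 is the methylene end of the nitrone and O6 its oxygen end, and both are attached to N9, which also carries the phenyl ring. C5 is the terminal carbon of the alkyne, and C8 is the internal one, which carries the methylene of the carbonate. Two bonds form, C1-C8 and O6-C5, and they close a ring of five atoms: C1, C8, C5, O6 and N9. C1-N9 drops to a single bond, and the formal charges on N9 and O6 are gone in the product. C8 and C5 stay joined by a double bond in the ring.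

The forecaster reasoned that the linear alkyne must bend on its way to the transition state. It judged the alkyne a poor partner for the frontier orbitals of the nitrone. The phenyl group on N9 should lower the reactivity of the nitrone through conjugation. The carbonate was thought to do little for the triple bond through its methylene. The forecaster concluded that these points would push the barrier up. For the geometry, the forecaster expected C1-C8 to be the shorter forming bond at the transition state and O6-C5 to be the longer one. It reasoned that a strong bend of the alkyne and two still long bonds would place the transition state in the middle of the path.

Now the calculation. Here the level is ωB97M-V/def2-TZVP//B3LYP-D3(BJ)/def2-SVP in the gas phase, energies are told in electronic energy and a barrier is measured from the separated molecules, save where something else is named. How high is the climb from the two molecules to the saddle point? The calculation finds a 6.5 kcal/mol barrier in electronic energy above the separated molecules at ωB97M-V/def2-TZVP//B3LYP-D3(BJ)/def2-SVP in the gas phase. The blind forecast of 20.0 kcal/mol for the barrier in electronic energy above the separated molecules at ωB97M-V/def2-TZVP//B3LYP-D3(BJ)/def2-SVP in the gas phase turned out 13.5 kcal/mol too high. The whole step, from the separate molecules to the ring, comes with a reaction energy that comes to -56.3 kcal/mol in electronic energy between the separate, relaxed molecules of the two sides at ωB97M-V/def2-TZVP//B3LYP-D3(BJ)/def2-SVP in the gas phase.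

What does the climb cost each partner? The electronic distortion energy of partner A at B3LYP-D3(BJ)/def2-SVP in the gas phase, 9.0 kcal/mol, and that of partner B, 9.7 kcal/mol, are about the same. Against these costs stands an electronic interaction energy of -18.3 kcal/mol between the two distorted partners at the transition state at B3LYP-D3(BJ)/def2-SVP in the gas phase. Turning to the orbitals of the two molecules, the gap from the HOMO of partner B to the LUMO of partner A at B3LYP-D3(BJ)/def2-SVP, 6.1 eV, is smaller than the gap from the HOMO of partner A to the LUMO of partner B at B3LYP-D3(BJ)/def2-SVP, 6.4 eV.

The saddle point itself carries a single imaginary frequency of 393i cm-1. The ring-closing contacts come next. Across the carbon-carbon contact the optimised structure has C1-C8 at 2.24 Å at the transition state. The forecast of 2.20 Å for C1-C8 turned out 0.04 Å too short, which counts as a hit. On the oxygen side the same structure has O6-C5 at 2.11 Å. The forecast of 2.35 Å for O6-C5 turned out 0.24 Å too long. The finished ring, for comparison, has C1-C8 at 1.52 Å at the product end of the path and O6-C5 at 1.37 Å.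

Lengths are one measure, and electron sharing is another. Bond orders are Wiberg bond orders in the IAO basis and charges are IAO charges, at B3LYP-D3(BJ)/def2-SVP. The new contacts carry a C1-C8 bond order of 0.32 at the transition state and an O6-C5 bond order of 0.32. The bonds already present in the two molecules stand at a C1-N9 bond order of 1.39, a C8-C5 bond order of 2.50 and an N9-O6 bond order of 1.22. Between the molecules, partner A has given up 0.04 e of charge at the transition state, and partner B has taken up 0.04 e of charge at the transition state.

How far along the path does the saddle point stand? C1-C8 has made 31% of its change in bond order at the transition state, and O6-C5 has made 28% of its change in bond order. On average the two forming bonds stand at 30% of their change in bond order. The blind forecast that the transition state would be central does not hold: the transition state is early.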